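`C[C:8](=O)[CH2:5]CC(O)[CH:1]=[O:3]`

Reading along the chain, a synthetic chemist sees two carbonyl groups: a ketone at C8 and an aldehyde at C1, with a hydroxyl group on the carbon next to C1: `C[C:8](=O)[CH2:5]CC(O)[CH:1]=[O:3]>>C[C:8](=O)[O:3][CH:1]1C(O)C[CH2:5]1`. A carbon-carbon bond forms, a carbon-oxygen bond forms, a carbon-carbon bond breaks and a carbon-oxygen double bond becomes a single bond: this step and the other members of its class, steps that start from one molecule, taken from two public data sets and computed anew, share this pattern of bonds. The sorting looks at the changing bonds and at which of them share an atom, at nothing beyond in the molecule; the members hold up to 10 non-hydrogen atoms. The reactant is an open chain of six carbons. At one end sits C8, the ketone carbon, which carries a methyl group and its oxygen and is joined to the methylene carbon C5. A second methylene links C5 to the carbon that bears the hydroxyl group, and that carbon is joined to C1, the aldehyde carbon, with its one hydrogen and its oxygen O3. Two carbons stand between C5 and C1 along the chain. In this one step, C5-C1 forms and C8-O3 forms, C5-C8 breaks, and C1-O3 drops to a single bond. At the saddle point the reacting atoms C1, O3, C8 and C5 form a ring of four atoms. The product is new in two places. A ring of four carbons now closes through C1 and C5, and C1 bears O3 as part of an acetate ester, with C8 keeping its methyl group and its doubly bonded oxygen. Electronic energies in the gas phase, barriers from the minimum at the reactant end of the path; both levels on geometries from B3LYP-D3(BJ)/def2-SVP. From M06-2X/def2-TZVP to ωB97M-V/def2-TZVP this step's barrier goes from 75.1 kcal/mol to 74.9 kcal/mol: by -0.2 kcal/mol. That move has a median of +0.6 kcal/mol in its class (119 steps computed alike) and runs from -1.3 kcal/mol to +2.0 kcal/mol in eight of ten: this step lies inside that span. A median move of +0.6 kcal/mol is less than the scatter around it: the allowance counts for more than the median; for a next step computed alike expect the barrier at ωB97M-V/def2-TZVP within 1.9 kcal/mol of its barrier at M06-2X/def2-TZVP plus the class's median: it held in eight of ten or more of these steps. This step's own barriers, 75.1 kcal/mol at M06-2X/def2-TZVP and 74.9 kcal/mol at ωB97M-V/def2-TZVP, differ by 0.2 kcal/mol; the sum with the median, 75.7 kcal/mol, is 0.8 kcal/mol off, within the allowance; here the barrier at M06-2X/def2-TZVP taken as it is lies nearer than the sum. This step is itself among the 119 steps counted.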